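`C[C:5]1=[CH:9][C@@H:8]2[CH2:2][CH2:7][C@H:11]1[C:3](C)=[C:10]2C#N`

The bonds that must break are C8-C2 and C11-C7, and I read them off this step: `C[C:5]1=[CH:9][C@@H:8]2[CH2:2][CH2:7][C@H:11]1[C:3](C)=[C:10]2C#N>>C[c:5]1[cH:11][c:3](C)[c:10](C#N)[cH:8][cH:9]1.[CH2:7]=[CH2:2]`.

Now the structures. C5, C9, C8, C10, C3 and C11 make a six-membered ring, and the two-carbon bridge of C2 and C7 spans C8 and C11. C5 and C3 each carry a methyl group. C10 carries the cyano group. The reactant has its ring double bonds at C9-C5 and C3-C10. C7-C2 rises to a double bond in the ethene that leaves, `C=C`. The six-membered ring ends as `C[c:5]1[cH:9][cH:8][c:10](C#N)[c:3](C)[cH:11]1`, where C8-C9, C8-C10, C5-C11 and C11-C3 gain double-bond character. The step drawn here, read from left to right, is a retro-Diels-Alder loss of an alkene from a bicyclooctadiene to an arene.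

I have no number yet. How high is the saddle point? How far does that barrier differ from level to level? And what lies between the two sides?

I fix the geometry. The saddle point and the minima on both sides are optimised at B3LYP-D3(BJ)/def2-SVP, and each other level is a single-point energy on those structures. Energies are given in electronic energy at B3LYP-D3(BJ)/def2-SVP in the gas phase, unless something else is named, and a barrier is counted from the reactant at its lowest located minimum.

The geometry's own level comes in with a barrier of 31.6 kcal/mol above the reactant at its lowest located minimum, in electronic energy at B3LYP-D3(BJ)/def2-SVP in the gas phase. I move to the next level on my list and write down a barrier of 32.7 kcal/mol above the reactant at its lowest located minimum, in electronic energy at B3LYP/6-31G(d)//B3LYP-D3(BJ)/def2-SVP in the gas phase. Next in my order stands a barrier of 35.0 kcal/mol above the reactant at its lowest located minimum, in electronic energy at M06-2X/6-311+G(d,p)//B3LYP-D3(BJ)/def2-SVP in the gas phase. My list closes with a barrier of 38.0 kcal/mol above the reactant at its lowest located minimum, in electronic energy at PBE0-D3(BJ)/def2-SVP//B3LYP-D3(BJ)/def2-SVP in the gas phase.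

Now the two sides, in the same order. I start again from the geometry's own level, with a 3.3 kcal/mol reaction energy between the separate, relaxed molecules of the two sides, in electronic energy at B3LYP-D3(BJ)/def2-SVP in the gas phase. Then I write down a -4.2 kcal/mol reaction energy between the separate, relaxed molecules of the two sides, in electronic energy at B3LYP/6-31G(d)//B3LYP-D3(BJ)/def2-SVP in the gas phase. Next comes a 5.2 kcal/mol reaction energy between the separate, relaxed molecules of the two sides, in electronic energy at M06-2X/6-311+G(d,p)//B3LYP-D3(BJ)/def2-SVP in the gas phase. The list closes with a 13.6 kcal/mol reaction energy between the separate, relaxed molecules of the two sides, in electronic energy at PBE0-D3(BJ)/def2-SVP//B3LYP-D3(BJ)/def2-SVP in the gas phase.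

Now I set each level against the geometry's own, keeping that order. Going from B3LYP-D3(BJ)/def2-SVP to B3LYP/6-31G(d)//B3LYP-D3(BJ)/def2-SVP, in electronic energy in the gas phase, raises the barrier, counted from the reactant at its lowest located minimum, by 1.1 kcal/mol. I take the next one. Going from B3LYP-D3(BJ)/def2-SVP to M06-2X/6-311+G(d,p)//B3LYP-D3(BJ)/def2-SVP, in electronic energy in the gas phase, raises the barrier, counted from the reactant at its lowest located minimum, by 3.4 kcal/mol. One level remains on my list. Going from B3LYP-D3(BJ)/def2-SVP to PBE0-D3(BJ)/def2-SVP//B3LYP-D3(BJ)/def2-SVP, in electronic energy in the gas phase, raises the barrier, counted from the reactant at its lowest located minimum, by 6.4 kcal/mol.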